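I start from the drawing: `CC(C)(C)[C:3]#[N+:8][CH-:7][C:4](C#N)=[CH2:2]>>CC(C)(C)[C:3]1=[N:8][CH:7]=[C:4](C#N)[CH2:2]1`. One new bond has to be made, C3-C2. No bond has to break outright. C4-C2 drops to a single bond. C7-C4 rises to a double bond. C3-N8 is drawn triple on the left and double on the right. Now the substituents. C3 carries the tert-butyl group. C4 carries the cyano group. C2 is a methylene end on the left, tied to C4 by its double bond. On the left, N8 bears the formal positive charge and C7 the formal negative charge. On the right, both formal charges are gone. The product `CC(C)(C)C1=NC=C(C#N)C1` holds a five-membered ring.

The step drawn here, read from left to right, is a 1,5-electrocyclisation of a C-vinyl nitrile ylide.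

Now the open questions. How high is the saddle point between these two ends? Which number do I call the barrier, when one saddle point can be quoted as several? How far does that number move when the level changes on the same geometries? How far when the medium changes? I take them in that order.

A number needs a convention. I fix mine: the setting, unless another is named: electronic energy, ωB97M-V/def2-TZVP//B3LYP-D3(BJ)/def2-SVP, the gas phase, with a barrier measured from the reactant at its lowest located minimum. For this step, the calculation arrives at a barrier that comes to 9.8 kcal/mol in electronic energy above the reactant at its lowest located minimum at ωB97M-V/def2-TZVP//B3LYP-D3(BJ)/def2-SVP in the gas phase. I keep that value as my reference.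

Next I hold the geometries fixed and swap the energy method. Side by side, with the saddle point and the minima on both sides kept as optimised at B3LYP-D3(BJ)/def2-SVP, the barrier in electronic energy above the reactant at its lowest located minimum in the gas phase comes to 13.4 kcal/mol at B3LYP-D3(BJ)/def2-SVP, 12.0 kcal/mol at M06-2X/6-311+G(d,p), 12.6 kcal/mol at PBE0-D3(BJ)/def2-SVP, 11.3 kcal/mol at PBE0-D3(BJ)/def2-TZVP and 9.8 kcal/mol at ωB97M-V/def2-TZVP. How far does each method stand from the one that made the geometries? I go through them one at a time. With B3LYP-D3(BJ)/def2-SVP as the reference, M06-2X/6-311+G(d,p)//B3LYP-D3(BJ)/def2-SVP gives a barrier, counted from the reactant at its lowest located minimum, that is 1.4 kcal/mol lower, in electronic energy in the gas phase. Next, with B3LYP-D3(BJ)/def2-SVP as the reference, PBE0-D3(BJ)/def2-SVP//B3LYP-D3(BJ)/def2-SVP moves the barrier, counted from the reactant at its lowest located minimum, by no more than 0.8 kcal/mol, in electronic energy in the gas phase: the two values count as about the same. Then, with B3LYP-D3(BJ)/def2-SVP as the reference, PBE0-D3(BJ)/def2-TZVP//B3LYP-D3(BJ)/def2-SVP gives a barrier, counted from the reactant at its lowest located minimum, that is 2.1 kcal/mol lower, in electronic energy in the gas phase.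

Last comes the medium. The calculation has two continuum models for each of two solvents. I begin with the first solvent. At B3LYP-D3(BJ)/def2-SVP, in electronic energy, a conductor-like polarizable continuum model of acetonitrile in place of the gas phase lowers the barrier, counted from the reactant at its lowest located minimum, by 1.3 kcal/mol. With its second model, at B3LYP-D3(BJ)/def2-SVP, in electronic energy, the SMD (solvation model based on density) continuum model of acetonitrile in place of the gas phase lowers the barrier, counted from the reactant at its lowest located minimum, by 1.1 kcal/mol. I turn to the other solvent. At B3LYP-D3(BJ)/def2-SVP, in electronic energy, a conductor-like polarizable continuum model of toluene in place of the gas phase moves the barrier, counted from the reactant at its lowest located minimum, by 0.7 kcal/mol: the two values count as about the same. With its second model, at B3LYP-D3(BJ)/def2-SVP, in electronic energy, the SMD (solvation model based on density) continuum model of toluene in place of the gas phase moves the barrier, counted from the reactant at its lowest located minimum, by 0.1 kcal/mol: the two values count as about the same.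

One question remains: where does the step lead? I look at the two ends of the path.

The step has a reaction energy that comes to -52.1 kcal/mol in electronic energy between the minima at the two ends of the path at ωB97M-V/def2-TZVP//B3LYP-D3(BJ)/def2-SVP in the gas phase. The path also shows a reaction energy that comes to -43.8 kcal/mol in electronic energy between the minima at the two ends of the path at B3LYP-D3(BJ)/def2-SVP in the gas phase.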